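The forecaster could see the two drawn structures, the list of bonds that change, and the level and medium of the calculation. It could see no energy, no length and no bond order.

What do the structures show? The reactant `C[CH:9]1[C-:7]=[N+:6]=[C:1](O)[CH:3]1C` is a ring of five atoms: C9, C7, N6, C1 and C3. C7 carries a formal negative charge and N6 a formal positive one. C1 bears the hydroxyl group, and C3 and C9 bear one methyl group each. The product `C[CH:9]=[C:7]=[N:6]/[C:1](O)=[CH:3]\C` is an open chain. C3-C9 breaks, and no new bond takes its place.

What did the forecaster make of this? The forecaster reasoned that a cumulated carbon-nitrogen-carbon unit bent into so small a ring would be uncomfortable. It reasoned that opening the ring would let the chain straighten and would give an extended conjugated chain. The forecaster concluded that the step should release a great deal of energy. From that release it expected a low barrier. It expected a transition state resembling the reactant, with the breaking bond stretched only somewhat beyond a normal single bond.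

How far apart are the two carbons at the saddle point? The calculation gives C3-C9 measuring 1.55 Å at the reactant end of the path and C3-C9 measuring 2.16 Å at the transition state.

How far has the bonding changed there? A convention comes in at this point: bond orders are Wiberg bond orders in the IAO basis and charges are IAO charges, at B3LYP-D3(BJ)/def2-SVP. The calculation gives a bond order of 0.43 for C3-C9 at the transition state, and C3-C9 has made 55% of its change in bond order. Around the ring it gives a bond order of 1.42 for C9-C7, a bond order of 1.65 for N6-C7 and a bond order of 1.30 for C1-C3. The remaining ring bond shows a bond order of 1.29 for C1-N6.

Does charge build up on the separating carbons? The calculation gives C3 with a charge of -0.15 e at the reactant end of the path and C9 with a charge of -0.12 e. At the saddle point it gives C3 with a charge of -0.21 e at the transition state and C9 with a charge of -0.09 e.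

Is there a stop along the way? According to the calculation, the path runs in one stage.

How high is the climb? For what comes next, energies are given in electronic energy at M06-2X/def2-TZVP//B3LYP-D3(BJ)/def2-SVP in the gas phase, unless something else is named, and a barrier is counted from the minimum at the reactant end of the path. The calculation gives a barrier of 30.0 kcal/mol in electronic energy above the minimum at the reactant end of the path at M06-2X/def2-TZVP//B3LYP-D3(BJ)/def2-SVP in the gas phase. The choice of functional can be checked, and on this one geometry the barrier in electronic energy above the minimum at the reactant end of the path in the gas phase comes to 24.2 kcal/mol at B3LYP-D3(BJ)/def2-SVP, 31.8 kcal/mol at ωB97M-V/def2-TZVP and 30.0 kcal/mol at M06-2X/def2-TZVP. For the step as a whole the calculation gives a reaction energy of -23.6 kcal/mol in electronic energy between the minima at the two ends of the path at M06-2X/def2-TZVP//B3LYP-D3(BJ)/def2-SVP in the gas phase.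

What became of the forecast, item by item? On the length of the breaking bond: the blind forecast of 1.95 Å for C3-C9 at the transition state came out 0.21 Å too short. On the position of the saddle point along the path: the blind forecast that the transition state would be early does not hold: this is a central transition state. On the barrier: the blind forecast of 12.0 kcal/mol for the barrier in electronic energy above the minimum at the reactant end of the path at M06-2X/def2-TZVP//B3LYP-D3(BJ)/def2-SVP in the gas phase came out 18.0 kcal/mol too low.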